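`C[C:9](=[O:5])[C:4](CC#N)=[C:6]=[O:3].FC(F)(F)[CH:1]=[O:7]>>C[C:9]1=[C:4](CC#N)[C:6](=[O:3])[O:7][C@@H:1](C(F)(F)F)[O:5]1`

`CC(=O)[C:4]([C:9](C)=[O:5])=[C:6]=[O:3].FC(F)(F)[CH:1]=[O:7]>>CC(=O)[C:4]1=[C:9](C)[O:5][C@H:1](C(F)(F)F)[O:7][C:6]1=[O:3]`

Taken from left to right as drawn, the one reaction is a [4+2] cycloaddition of an alpha-oxoketene with a carbonyl compound to a 1,3-dioxin-4-one and so is the other.

One thing differs between the two structures: the group on C4 is cyanomethyl in the cyanomethyl member and acetyl in the acetyl member. In each member the left-hand side holds two molecules. One is the alpha-oxoketene, where C4 carries that group, the carbonyl carbon C9 with its methyl group and O5, and the ketene carbon C6 with O3. The other is trifluoroacetaldehyde: C1 carries the trifluoromethyl group and a hydrogen, and is doubly bonded to O7. The right-hand side is one molecule with a six-membered ring. Going round it, the atoms run C9, C4, C6, O7, C1, O5.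

Two bonds form, the same ones in both members: O5-C1 and C6-O7. O5-C9 drops to a single bond, C4-C6 drops to a single bond, and C1-O7 drops to a single bond, while C9-C4 rises to a double bond. No pair of atoms loses its bond outright.

The changed group sits on C4 on both sides, directly on an atom whose bonds change. In the cyanomethyl member a methylene carbon is bonded to C4, and the cyano group hangs on that methylene. In the acetyl member the carbonyl carbon of the acetyl group is bonded to C4. On the right-hand side of each member the group is a substituent on the ring atom C4.

Neither the level nor the medium changes: each number is a reaction energy at B3LYP-D3(BJ)/def2-SVP in the gas phase; reaction energies are ranked with their signs, the more negative being the lower, and not ranked at 1.0 kcal/mol or less apart; for both members the reaction energy is taken between the separate, relaxed molecules of the two sides, right-hand side less left-hand side; structures are not part of the comparison: reactants and products are those of B3LYP-D3(BJ)/def2-SVP, and so are the harmonic frequencies; the conditions behind a free energy are an ideal gas at 1 atm for each molecule, and 298.15 K; a product that is one molecule has less free motion than the two reactants had, and only the free energy counts that loss of entropy.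

For the reaction energy in electronic energy the calculation returns -37.5 kcal/mol for the cyanomethyl member and -34.4 kcal/mol for the acetyl member: the cyanomethyl member is lower in reaction energy by 3.1 kcal/mol.

In free energy the cyanomethyl member shows a reaction energy of -17.1 kcal/mol, the acetyl member one of -14.7 kcal/mol; the cyanomethyl member's reaction energy is the lower of the two, by 2.4 kcal/mol.

Subtracting the cyanomethyl member's reaction energy from the acetyl member's gives the energy of a formal exchange: the acetyl member's reaction forwards, the cyanomethyl member's backwards.

From electronic energy to free energy, +20.4 kcal/mol is the shift of the cyanomethyl member's reaction energy and +19.7 kcal/mol that of the acetyl member's; that takes the difference from +3.1 kcal/mol to +2.4 kcal/mol: a change of 0.7 kcal/mol.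

For this class the count runs over 824 pairs, which draw on 468 reactions: the median shift of a reaction energy is 19.7 kcal/mol in size, the median change of a difference 0.4 kcal/mol; eight in ten differences change by 0.8 kcal/mol or less; a lower member can be named in electronic energy in 551 pairs: in free energy the same member is lower in 498, the other in 3, and the call is too close in 50; that count includes this pair.

Looking ahead to the next pair of this class, take the difference as it stands in electronic energy and use that value in free energy: eight pairs out of ten stay within 0.8 kcal/mol; the lower member stays the lower in 498 of 551 pairs that can be ranked; for a single reaction energy the median shift is 19.7 kcal/mol, two times the difference's 0.4 kcal/mol or more; the 0.8 kcal/mol reflects how the differences scatter, not how accurate the harmonic treatment is.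

Carried over unchanged, this pair's difference would be off by 0.7 kcal/mol, within the 0.8 kcal/mol allowed; in electronic energy as in free energy, the lower reaction energy belongs to the cyanomethyl member.

How often such an estimate holds was counted on some computed cases of the class; for further cases it may hold less often.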